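At the reactant end of the path, before any bond has started to change, the step consists of two separate molecules, and the reaction as drawn is `O=[C:3]=[CH:1]Cl.COc1ccccc1[CH:9]=[O:5]>>COc1ccccc1[C@H:9]1[C@@H:1](Cl)[C:3](=O)[O:5]1`. As drawn, from left to right, this step is a [2+2] cycloaddition of a ketene with a carbonyl compound to a beta-lactone.

The ketene is `O=[C:3]=[CH:1]Cl`, which is chloroketene. Its two carbons, C1 and C3, are joined by a double bond, and C3 carries a second double bond to an unlabelled oxygen. C1, the other carbon of this chain, bears one chlorine and one hydrogen. The carbonyl compound is `COc1ccccc1[CH:9]=[O:5]`, an aromatic aldehyde. Its carbonyl carbon C9 bears one hydrogen and a benzene ring, and it is doubly bonded to O5. That benzene ring carries a methoxy group on the ring carbon next to the one that holds C9.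

The product is `COc1ccccc1[C@H:9]1[C@@H:1](Cl)[C:3](=O)[O:5]1`, and it contains a four-membered lactone ring. Read round that ring, the atoms run C9, C1, C3, O5 and back to C9. Two bonds form. C1-C9 joins the chlorine-bearing carbon of the ketene to the aldehyde carbon, and C3-O5 joins the central carbon of the ketene to the aldehyde oxygen. No bond breaks outright as drawn: C1-C3 drops to a single bond, and C9-O5 drops to a single bond.

The groups at the reacting atoms stay where they were. C1 keeps its chlorine and its hydrogen, and in the product it stands between C9 and C3. C9 keeps its hydrogen and its methoxy-substituted aryl group, and in the product it is bonded to C1 and O5. C3 keeps the unlabelled oxygen as the carbonyl oxygen of the lactone, and O5 becomes the ring oxygen, with no substituent of its own. The product is drawn with a defined configuration at both C1 and C9, the two carbons that carry the chlorine and the aryl group. The drawn ends of the step name the bonds that change and the groups that stand beside them. How far each bond has come at the saddle point lies outside what these drawings show.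

How far a bond has come means the share that it has made of its change in Wiberg bond order between the path's two ends; energies are electronic, at B3LYP-D3(BJ)/def2-SVP, in the gas phase, counted from the complex of the two partners. This step's barrier is 17.7 kcal/mol and its reaction energy -27.7 kcal/mol. The saddle point in numbers: C1-C9 2.54 Å (bond order 0.18) and C3-O5 1.67 Å (bond order 0.54). At the saddle point the two forming bonds have come 35% of their way on the mean; its class, 342 steps computed alike, has a median of 34%, with eight of ten from 29% to 41%: this step lies inside that span. Of these steps the half with a reaction energy of -30.7 kcal/mol or under has its saddle points at a median of 32%, the other half at 36%: 4 points apart, the more downhill half the less far along, but step by step the tie is weak (a correlation of +0.33 between reaction energy and progress; under +0.50): in this class the two halves do not part clearly; this step is of the less downhill half. Its class beside two others computed alike, in the order of their median reaction energies; each gives that median and the median of how far the bonds have come at the saddle points: a 1,3-dipolar cycloaddition of an azomethine imine to an alkene, 120 steps: -37.5 kcal/mol, 31%; this step's class, 342 steps: -30.7 kcal/mol, 34%; a [2+2] cycloreversion of a beta-lactone to a ketene and a carbonyl compound, 143 steps: +25.4 kcal/mol, 62%. On a next step of this step's class allow for 7 points to either side of the class's median: eight of ten or more of its steps lie within that.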